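Take the reaction as drawn, `CS[C:6](=[S:1])[O:9][C@@H:3](CC(C)C)[CH3:8]>>CS[C:6]([SH:1])=[O:9].CC(C)C[CH:3]=[CH2:8]`, and read off which groups sit on the reacting atoms. What does C6 carry? It carries three atoms: S1 by a double bond, O9 by a single bond, and the sulfur of a methylsulfanyl group. O9 links C6 to C3, a stereocentre. C3 bears one hydrogen, an isobutyl group and C8. And C8? It is a methyl carbon, and one of its three hydrogens is called H8 here. The reactant is a xanthate of a secondary alcohol, with the alkyl part on O9. The step drawn here, read from left to right, is a Chugaev elimination.

Which bonds change? Begin with the hydrogen. Where does H8 go? It passes from C8 to S1: the H8-C8 bond breaks and the H8-S1 bond forms. In the same step C3-O9 breaks, and that cut parts the molecule into two products. So two bonds break and one forms, and three further bonds change their order. At the saddle point the reacting atoms form a ring of six atoms: S1, C6, O9, C3, C8 and H8.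

What is new in the products? In `CS[C:6]([SH:1])=[O:9]`, O9-C6 rises to a double bond and C6-S1 drops to a single bond, which leaves a thiol group on C6 beside the methylsulfanyl group. In `CC(C)C[CH:3]=[CH2:8]`, C8-C3 rises to a double bond: C3 bears one hydrogen and the isobutyl group, and C8 is a methylene end. Both barriers are electronic energies in the gas phase, counted from the reactant at its lowest located minimum, on geometries from B3LYP-D3(BJ)/def2-SVP. 37.3 kcal/mol at B3LYP-D3(BJ)/def2-SVP, 35.0 kcal/mol at B3LYP-D3(BJ)/def2-TZVP: this step's barrier moves by -2.3 kcal/mol between the two. Over 94 steps of the class, computed alike, that change has a median of -1.6 kcal/mol; its middle eight tenths run from -2.3 kcal/mol to -1.0 kcal/mol: this step lies at the lower edge of that span. For a next step of this class computed alike: add the class's median to the barrier at B3LYP-D3(BJ)/def2-SVP and allow for 0.7 kcal/mol: in eight of ten or more of these steps the sum lay that near the barrier at B3LYP-D3(BJ)/def2-TZVP. This step's own sum, 35.7 kcal/mol, misses its barrier at B3LYP-D3(BJ)/def2-TZVP by 0.7 kcal/mol: within the allowance; with nothing added the two barriers lie 2.3 kcal/mol apart; this step is one of the 94 steps counted.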